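Which bonds have to be made and broken in the step `[N-:5]=[N+:2]=[O:9].CC[C:3]#[C:4]C(=O)OC>>CC[c:3]1[n:5][n:2][o:9][c:4]1C(=O)OC`, and what is its reaction energy? As drawn, from left to right, this step is a 1,3-dipolar cycloaddition of nitrous oxide to an alkyne.

Two bonds have to be made: O9-C4 and N5-C3. No pair of atoms bonded on the left comes apart on the right, so nothing is broken outright as drawn. The left side holds two molecules. One, `[N-:5]=[N+:2]=[O:9]`, is nitrous oxide, a chain of three atoms with N2 in the middle, drawn with a formal negative charge on N5 and a formal positive charge on N2; its two ends, N5 and O9, are the atoms that take up new bonds. The other, `CC[C:3]#[C:4]C(=O)OC`, is an alkyne whose triple bond joins C3 and C4. C3 carries an ethyl group, and C4 carries a methyl ester group, attached through its carbonyl carbon. The right side holds one molecule, `CC[c:3]1[n:5][n:2][o:9][c:4]1C(=O)OC`, with a ring of five atoms that runs C3, N5, N2, O9, C4. The ester group stands on the ring carbon next to oxygen, the ethyl group on the ring carbon next to nitrogen, and the two formal charges of the left side are gone. C4-C3, drawn triple on the left, is a ring bond on the right, and O9-N2 and N2-N5, drawn double on the left, are ring bonds as well.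

Throughout this class two molecules become one; both reaction energies are taken between the separate, relaxed molecules of the two sides, the reactant side's energy being taken off the product side's; geometries, harmonic frequencies and energies are all computed at B3LYP-D3(BJ)/def2-SVP in the gas phase; each species counts as an ideal gas at 1 atm, 298.15 K. This step's reaction energy: -45.2 kcal/mol in electronic energy, -29.2 kcal/mol in free energy; the correction is +16.0 kcal/mol. By itself the entropy term is +13.9 kcal/mol: of two molecules' translation and rotation only one molecule's is left in the product; the remaining +2.1 kcal/mol of the correction comes from zero-point energy and thermal enthalpy. Leaving the class aside and counting all 22,021 computed steps in which two molecules become one, none larger than 28 non-hydrogen atoms, the median correction is +18.1 kcal/mol, four in five from +16.1 kcal/mol to +19.7 kcal/mol; so a step of no known class is estimated by its electronic reaction energy plus 18.1 kcal/mol, with 2.0 kcal/mol as the margin. That margin comes from the classes counted, most of them cycloadditions, and does not hold for every class: many steps that join two molecules add only about 15 kcal/mol. Counting this class alone, 56 steps give a median correction of +15.6 kcal/mol, four in five between +14.5 kcal/mol and +16.6 kcal/mol; the step told here stands inside that range. To estimate the reaction energy in free energy of a further step of this class, add 15.6 kcal/mol to its electronic reaction energy and allow 1.1 kcal/mol (how far that range reaches from its median); such a margin covers the correction alone and says nothing of how accurate either reaction energy is. On this step the coarser rule gives -27.1 kcal/mol against -29.2 kcal/mol computed: 2.1 kcal/mol apart, outside the coarser rule's margin of 2.0 kcal/mol. Worked with the class's median, -45.2 kcal/mol plus 15.6 kcal/mol comes to -29.6 kcal/mol, 0.4 kcal/mol from the computed -29.2 kcal/mol, inside the class's margin of 1.1 kcal/mol; on this step the class's rule is the closer of the two.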